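`CCC[C:10]1=[CH:9][CH2:1][S:4](=O)(=O)[CH2:8][CH:6]=[CH:7]1`

A: The bonds at stake are C1-S4 and C8-S4 in `CCC[C:10]1=[CH:9][CH2:1][S:4](=O)(=O)[CH2:8][CH:6]=[CH:7]1>>CCC/[C:10]([CH:9]=[CH2:1])=[CH:7]/[CH:6]=[CH2:8].O=[S:4]=O`: both break, and S4 leaves with its two oxygens. No new bond joins atoms that were apart.

B: What happens along the carbon chain?

A: C1-C9 rises to a double bond, C9-C10 drops to a single bond, C10-C7 rises to a double bond, C7-C6 drops to a single bond, and C6-C8 rises to a double bond. The seven-membered ring opens, and the propyl group stays on C10. The step drawn here, read from left to right, is a cheletropic loss of sulfur dioxide from a 2,7-dihydrothiepine 1,1-dioxide to a hexa-1,3,5-triene whose middle double bond is cis along the chain.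

B: Where was the geometry found?

A: The saddle point and the minima on both sides were optimised at B3LYP-D3(BJ)/def2-SVP. Every other level here is a single point on those geometries.

B: Then two questions are open. How high is the barrier at each level, and how far does each number stand from the one at the geometry's own level?

A: Start at home. Unless something else is named, an energy here is an electronic energy at B3LYP-D3(BJ)/def2-SVP in the gas phase, and a barrier is counted from the reactant at its lowest located minimum. The calculation gives a barrier of 21.3 kcal/mol in electronic energy above the reactant at its lowest located minimum at B3LYP-D3(BJ)/def2-SVP in the gas phase. Between the two sides it has a 13.0 kcal/mol reaction energy in electronic energy between the separate, relaxed molecules of the two sides at B3LYP-D3(BJ)/def2-SVP in the gas phase.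

B: Take B3LYP/6-31G(d) as the first single point. What stands there for the step?

A: The saddle point comes out with a barrier of 22.9 kcal/mol in electronic energy above the reactant at its lowest located minimum at B3LYP/6-31G(d)//B3LYP-D3(BJ)/def2-SVP in the gas phase. The two sides are separated by an 8.2 kcal/mol reaction energy in electronic energy between the separate, relaxed molecules of the two sides at B3LYP/6-31G(d)//B3LYP-D3(BJ)/def2-SVP in the gas phase. Set against B3LYP-D3(BJ)/def2-SVP, B3LYP/6-31G(d)//B3LYP-D3(BJ)/def2-SVP raises the barrier, counted from the reactant at its lowest located minimum, by 1.6 kcal/mol, both in electronic energy in the gas phase.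

B: And with B3LYP-D3(BJ)/6-31G(d)?

A: There the step has a barrier of 23.6 kcal/mol in electronic energy above the reactant at its lowest located minimum at B3LYP-D3(BJ)/6-31G(d)//B3LYP-D3(BJ)/def2-SVP in the gas phase. For the two sides we get a 16.4 kcal/mol reaction energy in electronic energy between the separate, relaxed molecules of the two sides at B3LYP-D3(BJ)/6-31G(d)//B3LYP-D3(BJ)/def2-SVP in the gas phase. Set against B3LYP-D3(BJ)/def2-SVP, B3LYP-D3(BJ)/6-31G(d)//B3LYP-D3(BJ)/def2-SVP raises the barrier, counted from the reactant at its lowest located minimum, by 2.3 kcal/mol, both in electronic energy in the gas phase.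

B: Now the remaining basis set for that family: what does B3LYP-D3(BJ)/def2-TZVP give?

A: Its single points yield a barrier of 26.3 kcal/mol in electronic energy above the reactant at its lowest located minimum at B3LYP-D3(BJ)/def2-TZVP//B3LYP-D3(BJ)/def2-SVP in the gas phase. Across the reaction they yield a 16.9 kcal/mol reaction energy in electronic energy between the separate, relaxed molecules of the two sides at B3LYP-D3(BJ)/def2-TZVP//B3LYP-D3(BJ)/def2-SVP in the gas phase. Set against B3LYP-D3(BJ)/def2-SVP, B3LYP-D3(BJ)/def2-TZVP//B3LYP-D3(BJ)/def2-SVP raises the barrier, counted from the reactant at its lowest located minimum, by 5.0 kcal/mol, both in electronic energy in the gas phase.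

B: Let us change to the other name on the list. What comes from ωB97X-D/def2-SVP?

A: The same saddle point now carries a barrier of 31.6 kcal/mol in electronic energy above the reactant at its lowest located minimum at ωB97X-D/def2-SVP//B3LYP-D3(BJ)/def2-SVP in the gas phase. The two sides stand apart by a 17.4 kcal/mol reaction energy in electronic energy between the separate, relaxed molecules of the two sides at ωB97X-D/def2-SVP//B3LYP-D3(BJ)/def2-SVP in the gas phase. Set against B3LYP-D3(BJ)/def2-SVP, ωB97X-D/def2-SVP//B3LYP-D3(BJ)/def2-SVP raises the barrier, counted from the reactant at its lowest located minimum, by 10.3 kcal/mol, both in electronic energy in the gas phase.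

B: That leaves ωB97X-D/def2-TZVP. What are its two numbers?

A: For the saddle point, the entry is a barrier of 37.0 kcal/mol in electronic energy above the reactant at its lowest located minimum at ωB97X-D/def2-TZVP//B3LYP-D3(BJ)/def2-SVP in the gas phase. For the two sides, it is a 21.1 kcal/mol reaction energy in electronic energy between the separate, relaxed molecules of the two sides at ωB97X-D/def2-TZVP//B3LYP-D3(BJ)/def2-SVP in the gas phase. Set against B3LYP-D3(BJ)/def2-SVP, ωB97X-D/def2-TZVP//B3LYP-D3(BJ)/def2-SVP raises the barrier, counted from the reactant at its lowest located minimum, by 15.7 kcal/mol, both in electronic energy in the gas phase.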